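What has to happen to the bonds in `CCC[C@:1]1(CC)[CH2:5][C:4](=O)[O:7]1>>CCC[C:1](CC)=[O:7].O=[C:4]=[CH2:5]`, and how high is the barrier for it?

Start with the bonds. Two of them break, C1-C5 and C4-O7, and no new bond joins atoms that were unconnected. What gets made is made inside bonds that already exist: C4-C5 rises to a double bond, and C1-O7 rises to a double bond.

Now look at where these four bonds stand. The reactant `CCC[C@:1]1(CC)[CH2:5][C:4](=O)[O:7]1` is a four-membered ring, a beta-lactone. Walk round it: C1, then the methylene carbon C5, then the carbonyl carbon C4, then the ring oxygen O7, which closes back onto C1. All four ring bonds are on our list, so every bond of the ring changes. The two that break share no atom, and the two that gain double-bond character share no atom either. The ring therefore comes apart into two fragments of two atoms each.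

Follow the atoms. C1 keeps O7. C1 also keeps its propyl and ethyl groups, and it ends up as the carbonyl carbon of the ketone `CCC[C:1](=[O:7])CC`. O7, a singly bonded ring oxygen in the reactant, is the carbonyl oxygen of that ketone. C5 stays on C4, and that pair makes up the ketene `[CH2:5]=[C:4]=O`: C5 is its methylene end and C4 its middle carbon. C4 still holds the carbonyl oxygen it had in the ring. That oxygen carries no label, and its bond to C4 is off our list.

Three more things can be read from the drawing. C1 is a stereocentre in the reactant, and the ketone has none. No hydrogen moves between atoms: C5 is a methylene carbon on both sides. One molecule goes in and two come out, and no structure on either side carries a formal charge. That leaves the height of the climb.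

Each number in a solvent rests on single points at the gas-phase geometries, in electronic energy at B3LYP-D3(BJ)/def2-SVP, and is set against the gas phase; the barrier is counted from the minimum at the reactant end of the path; up to 0.5 kcal/mol counts as about the same. The calculation finds for this step a barrier of 50.7 kcal/mol in the gas phase. None of the four media moves the barrier by more than 0.5 kcal/mol: acetonitrile up 0.2 in the conductor-like model and up 0.3 in SMD, toluene up 0.2 and up 0.4: all four count as about the same as in the gas phase. The charges are IAO charges. The labelled atoms are, as drawn, the ring atoms C1, C5, C4 and O7, where C1-C5 and C4-O7 break and C4-C5 and C1-O7 rise to double bonds. Signs aside, the labelled atoms bear 0.23 e more charge at the transition state than at the reactant end of the path. In every 100 of the 2,962 steps computed alike whose labelled atoms bear over 0.10 e more charge, signs aside, at the transition state, acetonitrile in the conductor-like model lowers the barrier in 71, raises it in 9 and leaves it about the same in 20: this step belongs to the 20 with about the same barrier; in SMD acetonitrile leaves this step's barrier about the same.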